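Notes to self on this fork. Both paths start from the same two molecules and both make the same connections. The diene is `C1=CC2(C=C1)CC2` and its partner is the aldehyde `O=CC(F)F`. With the reacting atoms numbered, the reaction is `C1CC12[CH:1]=[CH:4][CH:9]=[CH:8]2.FC(F)[CH:2]=[O:5]>>FC(F)[C@@H:2]1[C@H:1]2C3(CC3)[C@H:8]([CH:9]=[CH:4]2)[O:5]1`.

Reading the diene: a five-membered ring holds one double bond between C1 and C4 and another between C9 and C8, with C4-C9 as the single bond linking them. C1 and C8 are both attached to the ring carbon that it shares with a three-membered ring. Reading the aldehyde: C2 carries the difluoromethyl group and a hydrogen, and has a double bond to O5.

Two bonds form, in the same step: C1-C2 and C8-O5. C4-C9 rises to a double bond. C1-C4 drops to a single bond, C9-C8 drops to a single bond, and C2-O5 drops to a single bond. The three-membered ring and the difluoromethyl group come through untouched. At each transition state the reacting atoms form a ring of six atoms: C1, C2, O5, C8, C9 and C4.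

So where is the fork? The list of bonds offers none, since it is the same for both paths. The paths differ by name alone, endo and exo, with difluoromethyl as the reference group. The endo product is `FC(F)[C@H:2]1[O:5][C@H:8]2[CH:9]=[CH:4][C@@H:1]1C21CC1` and the exo product is `FC(F)[C@@H:2]1[O:5][C@H:8]2[CH:9]=[CH:4][C@@H:1]1C21CC1`. Laid side by side, the two drawings have identical connectivity, and the one difference is the configuration at C2.

That leaves a handful of open questions. How high is each barrier? Does anything at the two saddle points tell them apart? Which new bond has come further on each path? Do the two products differ in energy?

Energies next, with the convention noted once: energies are given in electronic energy at ωB97M-V/def2-TZVP//B3LYP-D3(BJ)/def2-SVP in the gas phase and a barrier is counted from the separated molecules, unless something else is named. Now the two barriers, side by side. In the calculation, going from the exo path to the endo path lowers the barrier in electronic energy above the separated molecules at ωB97M-V/def2-TZVP//B3LYP-D3(BJ)/def2-SVP in the gas phase by 2.6 kcal/mol, from 17.1 kcal/mol to 14.5 kcal/mol. For the verdict, the endo path is favoured over the exo path, of the paths computed.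

Then on to the saddle points themselves, and a note on vocabulary for when I reread this: the bond orders are of Wiberg's kind, in the IAO basis and the charges are IAO charges, at B3LYP-D3(BJ)/def2-SVP. Setting the two saddle points next to each other, the two paths are about the same in the mean share of their change in bond order that the two forming bonds have made, the charge on C1, the charge on C8, the charge on C2, the charge on O5 and the synchronicity, all at the transition state.

What is left to look at is each path on its own. There are two new bonds, one to carbon and one to oxygen, and each saddle point has to be asked which of them has come further. Taking the endo path, at the endo transition state, C8-O5 is less advanced than C1-C2. Taking the exo path, at the exo transition state, C1-C2 is further along than C8-O5.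

Where do the saddle points stand on the way from the starting molecules to the products? The transition state is central in both paths.

Now the far end of each path, the two products that differ only at C2. The reaction energy in electronic energy between the separate, relaxed molecules of the two sides at ωB97M-V/def2-TZVP//B3LYP-D3(BJ)/def2-SVP in the gas phase on the exo path, -14.7 kcal/mol, and that on the endo path, -15.0 kcal/mol, are about the same.

One last pair of numbers belongs in these notes, from the method that supplied the geometries. The barrier in electronic energy above the separated molecules at B3LYP-D3(BJ)/def2-SVP in the gas phase on the endo path, 10.7 kcal/mol, is lower than that on the exo path, 12.6 kcal/mol.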